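`C[N:6]=[N+:4]=[N-:2].C[C:8](C=O)=[CH2:7]>>C[N:6]1[N:4]=[N:2][C@:8](C)(C=O)[CH2:7]1`

`C[N:6]=[N+:4]=[N-:2].CS(=O)(=O)[C:8](C)=[CH2:7]>>CS(=O)(=O)[C@:8]1(C)[N:2]=[N:4][N:6](C)[CH2:7]1`

Each of the two reactions drawn here, read from left to right, is a 1,3-dipolar cycloaddition of an azide to an alkene.

Both the formyl member and the methylsulfonyl member start from the same azide, methyl azide: a chain of three nitrogens, N6, N4 and N2, with the methyl group on N6 and N2 at the open end. The partner in each is an alkene with a methylene end, C7, double-bonded to an inner carbon, C8, and C8 carries a methyl group. The bond changes are the same in both members. Two bonds form, N6-C7 and N2-C8, and none breaks. C7-C8 drops to a single bond, and so does N6-N4. The one change from member to member is the other group on C8. In the formyl member it is an aldehyde group, joined to C8 through its carbon. In the methylsulfonyl member it is a sulfone, joined to C8 through sulfur, with two oxygens and a methyl group on that sulfur. This group sits directly on a reacting atom, one that gains a bond. Each product is a five-membered ring of N6, N4, N2, C8 and C7, with a double bond between N2 and N4. The methyl group stays on N6, and C8 ends up as a ring carbon holding its methyl group, the changed group, N2 and C7.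

One set of geometries, from B3LYP-D3(BJ)/def2-SVP, serves both levels; either member's barrier starts from the separated molecules; the numbers compared are electronic energies in the gas phase; gaps of 1.0 kcal/mol or less are left uncalled.

The formyl member comes to a barrier of 20.2 kcal/mol at M06-2X/def2-TZVP, the methylsulfonyl member to one of 18.2 kcal/mol; the gap is 2.0 kcal/mol, and the lower barrier is the methylsulfonyl member's.

At ωB97M-V/def2-TZVP the barrier is 18.2 kcal/mol for the formyl member and 16.2 kcal/mol for the methylsulfonyl member; the methylsulfonyl member's is the lower by 2.0 kcal/mol.

Going from M06-2X/def2-TZVP to ωB97M-V/def2-TZVP, the barrier of the formyl member moves by -2.0 kcal/mol, that of the methylsulfonyl member by -2.0 kcal/mol: taken as the methylsulfonyl member's barrier less the formyl member's, the gap is -2.0 kcal/mol before the change and after, the same to the tenth.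

With 648 pairs of 640 reactions of this class counted, the same change of level moves a barrier by 2.3 kcal/mol in the median and a pair's gap by 0.2 kcal/mol, sizes without sign; eight of ten gaps move by 0.4 kcal/mol or less; the order that is called at M06-2X/def2-TZVP, in 374 pairs, stands at ωB97M-V/def2-TZVP in 353, is turned round in none and is too close to call in 21; this pair is among those counted.

For a further pair of this class, carry the gap over from M06-2X/def2-TZVP to ωB97M-V/def2-TZVP unchanged and allow 0.4 kcal/mol, which covers eight cases of ten; the barriers themselves move at least twice as far: 2.3 kcal/mol in the median against 0.2 kcal/mol; what is counted is what the change of level does to a pair's gap, not the error of either level.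

This pair's gap moves by 0.0 kcal/mol, within the allowance of 0.4 kcal/mol; and the order stands: the lower barrier is the methylsulfonyl member's at M06-2X/def2-TZVP and at ωB97M-V/def2-TZVP.

How often such an estimate holds was counted on some computed cases of the class; for further cases it may hold less often.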